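`[N-:8]=[N+:6]=[O:3].CO[C:2]1=[CH:5]CCCC1>>CO[C@:2]12CCCC[C@H:5]1[O:3][N:6]=[N:8]2`

`[N-:8]=[N+:6]=[O:3].CC(=O)[C:2]1=[CH:5]CCCC1>>CC(=O)[C@:2]12CCCC[C@H:5]1[O:3][N:6]=[N:8]2`

Read from left to right, both reactions drawn here are of one class: each is a 1,3-dipolar cycloaddition of nitrous oxide to an alkene.

The two structures differ at one position: the group on C2 is a methoxy group in the methoxy member and an acetyl group in the acetyl member. In the methoxy member an oxygen atom joins that group to C2; in the acetyl member a carbonyl carbon does. Each alkene is a cyclohexene with C5-C2 as its ring double bond, C2 carrying the group and C5 carrying one hydrogen; four methylene carbons complete the six-membered ring. The partner in both members is nitrous oxide, a chain of three atoms, N8, N6 and O3, drawn with a negative formal charge on N8 and a positive one on N6. In both members two bonds form, O3-C5 and N8-C2. C5-C2 drops to a single bond, and O3-N6 drops to a single bond. The changed group therefore sits on C2, an atom that gains a bond, and its own atoms stay outside the reacting set. Each product is bicyclic: a new five-membered ring of C2, C5, O3, N6 and N8, with a double bond between N6 and N8, shares the C5-C2 bond with the six-membered ring.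

Which barrier is the lower is said only for gaps over 1.0 kcal/mol; for either member a barrier is the height above the separated molecules; each structure is the one optimised in the gas phase, and the solvent model is laid on it by a single point; the barriers are told in electronic energy, all of them at B3LYP-D3(BJ)/def2-SVP.

The methoxy member's barrier stands at 27.9 kcal/mol and the acetyl member's at 24.9 kcal/mol in the gas phase; the gap is 3.0 kcal/mol, and the lower barrier is the acetyl member's.

In a conductor-like polarizable continuum model of toluene, the methoxy member has a barrier of 27.5 kcal/mol and the acetyl member one of 25.4 kcal/mol; the acetyl member's is the lower by 2.1 kcal/mol.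

From the gas phase to the conductor-like model of toluene the methoxy member's barrier moves by -0.4 kcal/mol and the acetyl member's by +0.5 kcal/mol; with its sign, as the acetyl member's barrier less the methoxy member's, the gap reads -3.0 kcal/mol and then -2.1 kcal/mol: a move of 0.9 kcal/mol.

Among 107 counted pairs that 124 reactions of the class form, the median size of a barrier's move is 0.2 kcal/mol, that of a gap's move 0.3 kcal/mol; 0.6 kcal/mol or less holds for eight of ten gaps; where the gap is called in the gas phase, in 56 pairs, the order holds in the conductor-like model of toluene in 54, turns in none and is too close to call in 2; the count holds this pair too.

Turning to a further pair of the class, what the gap is in the gas phase serves as the estimate in the conductor-like model of toluene, and 0.6 kcal/mol is what eight of ten keep within; a single barrier moves no further here than a gap: 0.2 kcal/mol in the median against 0.3 kcal/mol; how true the continuum model is lies outside these numbers.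

The gap of this pair moves by 0.9 kcal/mol, which lies beyond the 0.6 kcal/mol of eight in ten; the acetyl member has the lower barrier in the gas phase and in the conductor-like model of toluene alike: the order holds.

How often such an estimate holds was counted on some computed cases of the class; for further cases it may hold less often.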